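The bonds to be made and broken can be read from the labelled reaction `C[C:2]([O:4][C:7](=[O:3])N1C=C2C(C=C1/C=C/C(C)=C/[C@H](CC)C)=C(C(=O)[C@](C2=O)(C)OC(C)=O)Cl)([CH3:5])C>>[C@H](/C=C(C)/C=C/C1=CC2=C(Cl)C(=O)[C@](C)(OC(=O)C)C(C2=CN1[C:7](=[O:4])[OH:3])=O)(C)CC.[CH2:5]=[C:2](C)C`: O3-H5 forms, O4-C2 breaks and C5-H5 breaks. In kind, the step is a loss of isobutene from a tert-butyl carbamate. C7 carries the ring nitrogen, the doubly bonded O3 and the singly bonded O4. O4 joins C7 to C2, and C2 bears two methyl groups besides C5. H5 is bonded to C5 in the reactant and to O3 in the product. Between the two drawn sides, C7-O3 becomes single, C7-O4 rises to a double bond and C2-C5 rises to a double bond. Two single bonds are lost, and the question is how each of them looks at the transition state. Of these two bonds, the optimised structure has an O4-C2 distance of 1.48 Å at the reactant end and C5-H5 at 1.09 Å in the path's first minimum. How long are O3-H5, O4-C2 and C5-H5 at the transition state? The computed geometry there has 1.49 Å for O3-H5 and 2.38 Å for O4-C2 and 1.22 Å for C5-H5 at the saddle point. For comparison, the calculation places O3-H5 at 0.99 Å at the end of the path. The Wiberg bond orders are those of GFN2-xTB. On that measure, how far has each bond changed at the saddle point, and which of the two breaking bonds has gone further? The forming and breaking bonds appear as O3-H5 with a bond order of 0.22 at the saddle point, O4-C2 with a bond order of 0.10 and C5-H5 with a bond order of 0.58. The three bonds between C7, O3, O4, C2 and C5 whose drawn order changes appear as C7-O3 with a bond order of 1.42, C7-O4 with a bond order of 1.53 and C2-C5 with a bond order of 1.36. How high is the barrier for these changes? For the energies, gas-phase free energy (298 K, 1 atm, low modes after Grimme) is meant, counted from the path's first minimum. The neural network potential OrbMol v2 gave both geometries and energies. The potential approximates ωB97M-V in def2-TZVPD. The electronic energies were corrected by a small network trained on similar steps at the potential's target DFT level. The step has a 32.4 kcal/mol barrier. Where does the step end? The two products, isobutene among them, come with a reaction energy of 10.0 kcal/mol from one end of the path to the other, where the products stay together as one complex. The path was followed from a single starting conformer. The correction enters the electronic energy only, and the thermal terms are the potential's own.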